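Student: How close can somebody come to the barrier and the transition-state geometry of this ring closure from the drawings alone?

Let us begin with what the forecaster had in hand. It saw the two drawn molecules, the list of bonds that change, and the method and medium of the calculation. It saw no energy, no length and no bond order. To fix the names, partner A is `[CH2-:7]/[N+:6](C)=[CH:3]/C#N`, which bears C3, N6 and C7, and partner B is `[CH:1]#[C:8]C1CC1`, which bears C1 and C8. In partner A, N6 carries a methyl group and a formal positive charge. On one side of N6 stands C7, a methylene end with a formal negative charge. On the other side stands C3, which bears the cyano group. In partner B, C1 is the end of the triple bond that carries hydrogen. C8 is the end that carries the cyclopropyl ring. The product `C[N:6]1[CH2:7][C:8](C2CC2)=[CH:1][C@@H:3]1C#N` is a five-membered ring. It is made when C3-C1 forms and C7-C8 forms.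

Now the reasoning. The forecaster reasoned that the cyano group pulls electron density away from C3 and makes it the electrophilic end of partner A, which is probably mistaken, since the cyano group stabilises negative charge at C3 and so favours it as the nucleophilic end. On the same probably mistaken premise, the forecaster thought that C7 would carry the greater part of the negative charge and would act as the nucleophilic end. In the forecaster's view the cyclopropyl group was a mild donor that also shielded C8. The forecaster concluded that C1 should be both the richer in electrons and the easier end to reach. It therefore expected C3-C1 to be the shorter of the two forming bonds at the transition state and C7-C8 to be the longer.

On the barrier, the forecaster thought that a dipole of this kind would be reactive. It also reasoned that the cyano group would stabilise partner A and damp its reactivity, and that partner B would bring no acceptor group to help. From these points it guessed its value for the barrier. The forecaster argued that making two carbon-carbon single bonds should release a great deal of energy. It expected the transition state to be early for that reason, with both forming bonds still long.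

We turn to the optimised saddle point, beginning with its geometry. There the structure has C3-C1 at 2.44 Å at the transition state. For this distance, the forecast of 2.25 Å for C3-C1 is 0.19 Å shorter than the calculated value. The other forming contact appears as C7-C8 at 2.36 Å. The forecast of 2.55 Å for C7-C8 is 0.19 Å longer than the calculated value.

Set beside each other, C3-C1 at the transition state, 2.44 Å, is longer than C7-C8, 2.36 Å. The forecast that C3-C1 would be the shorter of the two does not hold.

How far have the bonds come at this point? A word on definitions is needed here: the bond orders are of Wiberg's kind, in the IAO basis and the charges are IAO charges, at B3LYP-D3(BJ)/def2-SVP. By that measure, C3-C1 has covered 22% of the way to its product bond order at the transition state, and C7-C8 has covered 24% of the way to its product bond order. The triple bond of partner B shows a bond order of 2.57 for C1-C8. Regarding the position of the saddle point along the path, the blind forecast that the transition state would be early holds: this is an early transition state.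

What remains is the energy, and it needs a convention: barriers are counted from the separated molecules; unless something else is named they are given in electronic energy, in the gas phase, at B3LYP-D3(BJ)/def2-TZVP//B3LYP-D3(BJ)/def2-SVP. At the geometry's own level the climb comes out as a barrier of 1.4 kcal/mol in electronic energy above the separated molecules at B3LYP-D3(BJ)/def2-SVP in the gas phase. With the triple-zeta energies the calculation finds a barrier of 3.9 kcal/mol in electronic energy above the separated molecules at B3LYP-D3(BJ)/def2-TZVP//B3LYP-D3(BJ)/def2-SVP in the gas phase. As to the height, the blind forecast of 11.0 kcal/mol for the barrier in electronic energy above the separated molecules at B3LYP-D3(BJ)/def2-TZVP//B3LYP-D3(BJ)/def2-SVP in the gas phase lies 7.1 kcal/mol over the calculated value.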